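I begin with the drawing: `O(CC(F)(F)F)[C@](C[C@H]1C=C(Cl)C(=O)[C@@H]1CCCCC)([O-:2])[NH+:3]1CCCC1.c1cc[nH:5][c:9](c1)=[O:4]>>[OH:2][C@](OCC(F)(F)F)(C[C@H]1C=C(Cl)C(=O)[C@@H]1CCCCC)[N:3]1CCCC1.[OH:4][c:9]1[n:5]cccc1`. On the left, the substrate has one carbon bearing both O2 and N3. O2 carries a formal negative charge. N3 carries a formal positive charge and also H3. N3 belongs to a pyrrolidine ring. The same carbon bears a trifluoroethoxy group. A methylene links it to a five-membered ring with a ketone, a chlorine and a pentyl chain. In the pyridone, H5 sits on N5 and O4 sits on C9. C9 is bonded to N5, so one carbon joins the two heteroatoms.

Now the bonds. O2-H5 forms and H3-O4 forms. N3-H3 breaks and N5-H5 breaks. That makes two bonds forming and two breaking. In the products, the former H3 sits on O4 and the former H5 sits on O2. What happens here is a proton relay by way of 2-pyridone that turns a zwitterionic tetrahedral adduct into the neutral form.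

I need lengths next. The reactants have N3-H3 at 1.05 Å at the start of the path and N5-H5 measuring 1.05 Å in the path's first minimum. Now the transition state. Of the two forming bonds, which is the shorter? H3-O4 at the saddle point, 1.43 Å, is longer than O2-H5, 1.15 Å. Of the two breaking bonds, which is the longer? N5-H5 in the transition structure, 1.35 Å, is longer than N3-H3, 1.12 Å.

How far has each bond changed? I fix the measure: the bond orders are of Wiberg's kind, taken from GFN2-xTB. For the forming pair I read O2-H5 with a bond order of 0.51 in the transition state and H3-O4 with a bond order of 0.23. The breaking pair has N3-H3 with a bond order of 0.66 and N5-H5 with a bond order of 0.36. The bond between O4 and C9 is drawn double in the pyridone and single in the product. Here I find O4-C9 with a bond order of 1.37 at the saddle point.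

How high is the step, and where does it finish? The scale is gas-phase electronic energy, from the minimum on the reactant side, unless noted; at the start of the path the molecules form a single complex. OrbMol v2 (a neural network potential) gave both geometries and energies. The step costs a barrier of 4.5 kcal/mol. For the step as a whole I get a reaction energy that comes to -1.0 kcal/mol from one end of the path to the other, the products lying together as one complex. The barrier rests on a single starting conformer. The potential stands in for ωB97M-V/def2-TZVPD. To agree with DFT on similar steps, the energy of the saddle point was lowered by three tenths of a kcal/mol.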